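Which bonds have to be made and broken in this step, `CC(=O)N(C)c1ccccc1[C:9]1=[CH:8][C:5](=[O:7])[C:4](=[O:1])[O:3]1>>CC(=O)N(C)c1ccccc1[C:9]([CH:8]=[C:5]=[O:7])=[O:3].[C-:4]#[O+:1]`? The step drawn here, read from left to right, is a loss of carbon monoxide from a furan-2,3-dione to an alpha-oxoketene.

Two bonds break, O3-C4 and C4-C5, and on the product side you find no bond between two atoms that were apart on the left. What does the left side hold? The reactant has a five-membered ring of four carbons and one oxygen, with a benzene ring attached to it. Take the five-membered ring atom by atom. O3 is bonded to C9 and to C4. C4 carries O1 as a carbonyl oxygen and is bonded to C5, which carries O7 as a second carbonyl oxygen. C5 is bonded to C8, the one carbon of this ring with a hydrogen, and C8 is double-bonded to C9. C9 carries the benzene ring. On the neighbouring carbon of that benzene ring you see an amide nitrogen bearing a methyl group and an acetyl group.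

What do you get on the right? Two molecules. C4 and O1 make up carbon monoxide: C4-O1 rises to a triple bond, drawn with a formal negative charge on C4 and a formal positive charge on O1. The other product is an open chain. O3-C9 rises to a double bond, which makes O3 a ketone oxygen. C8-C9 drops to a single bond. C5-C8 rises to a double bond, and C5 is now the ketene carbon, bonded to C8 and O7.

Each reaction energy is taken between the separate, relaxed molecules of the two sides; both levels are run on one set of geometries, from B3LYP-D3(BJ)/def2-SVP; the energies are electronic, in the gas phase. From B3LYP-D3(BJ)/def2-SVP to ωB97M-V/def2-TZVP this step's reaction energy goes from 21.8 kcal/mol to 13.4 kcal/mol; the shift is -8.4 kcal/mol. Among the 350 steps counted for this class, shifts run from -8.7 kcal/mol to -6.3 kcal/mol in eight cases of ten, with a median of -8.0 kcal/mol; among those counted, this step lies inside that span. On a further step of the class, the estimate of the reaction energy at ωB97M-V/def2-TZVP is the value at B3LYP-D3(BJ)/def2-SVP less 8.0 kcal/mol, allowing 1.7 kcal/mol, as far as that span reaches from the median; the margin is on the shift between the two levels alone, not on how accurate either level is. On this step: 21.8 kcal/mol less 8.0 kcal/mol gives 13.8 kcal/mol; the calculation at ωB97M-V/def2-TZVP has 13.4 kcal/mol; the difference, 0.4 kcal/mol, is inside the margin.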